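`CCCN(c1ccncc1)n1cccc1[CH:6]=[O:5].[IrH+:7]<-1<-2<-3<-45(<-[cH]6[cH]1[cH]4[cH-]2[cH]63)<-[NH2:4]CC[N:3]5S(=O)(c1ccc(C)cc1)=O`

On both sides of this step the pyrrole ring keeps its substituent on nitrogen, an amine nitrogen carrying a propyl chain and a pyridine ring, the cyclopentadienyl ring stays on Ir7, and the tosyl group stays on N3. This is a hydrogen transfer from an iridium complex to a pyrrole aldehyde: `CCCN(c1ccncc1)n1cccc1[CH:6]=[O:5].[IrH+:7]<-1<-2<-3<-45(<-[cH]6[cH]1[cH]4[cH-]2[cH]63)<-[NH2:4]CC[N:3]5S(=O)(c1ccc(C)cc1)=O>>CCCN(c1ccncc1)n1cccc1[CH2:6][OH:5].[Ir+:7]<-1<-2<-3<-45([NH:4]CC[N:3]5S(=O)(c5ccc(cc5)C)=O)<-[cH]5[cH-]4[cH]3[cH]1[cH]52`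

A neural network potential named OrbMol v2 supplied the coordinates and energies.

Arrows in the drawing mark atoms through which ligands lend electrons to the metal, and neighbouring carbons with arrows are held side-on as one unit. Read that way, the drawing puts the ring, N3, N4 and H7 on the metal. The ligands of Ir7 at the start include cyclopentadienyl and a tosylated ethylenediamine. The tosyl group is a sulfonyl unit bearing a methyl-substituted benzene ring, an ethylene bridge joins N3 to N4, and N4 holds H4 beside a further hydrogen. The whole is neutral, as the charges drawn on the metal and on its ring cancel.

The step is a transfer of two hydrogens, one from iridium and one from nitrogen, to a carbonyl group.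

The hydrogen on the metal is H7, and the carbonyl group is C6 with O5, attached to the pyrrole ring. In the drawing C6-H7 and O5-H4 form, and Ir7-H7 and N4-H4 break. The end of the drawing holds an alcohol on the pyrrole ring and an iridium complex whose N4 carries a single hydrogen. The two drawn molecules make up one complex at the start and at the end.

The drawing leaves several things open. How far has each hydrogen travelled at the top of the path? How does the carbonyl group turn into an alcohol? What do the ligand nitrogens do as the metal gives up H7? How much energy does the step ask for?

Take H7 first. Ir7-H7 goes from 1.59 Å in the first minimum to 1.83 Å at the saddle, and C6-H7 is 1.27 Å at the transition state and 1.10 Å in the second minimum. The angle Ir7-H7-C6 measures 145° at the saddle point. H4 comes next. N4-H4 is 1.02 Å in the first minimum and 1.23 Å at the saddle point, and in the second minimum O5-H4 stands at 0.97 Å. The angle N4-H4-O5 measures 164° in the transition structure. At the transition state the hydride lies nearer to carbon than to the metal but still bridges both, and the proton is on the move. The saddle-point length of O5-H4 is left out, as the method fixes it less well.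

Now the heavy atoms. In the first minimum O5-C6 is 1.22 Å, at the transition state 1.32 Å, in the second minimum 1.41 Å. On the ligand side, Ir7-N4 goes from 2.14 Å through 2.08 Å in the transition structure to 1.93 Å, and Ir7-N3 passes from 2.12 Å in the first minimum to 2.09 Å at the transition state and to 2.04 Å in the second minimum.

The energies come last.

OrbMol v2 approximates ωB97M-V/def2-TZVPD, and a small network taught at this level on similar steps corrected the electronic energies.

Zero-point energy is missing from the electronic energies, while a hydrogen moves in this step.

The scale is gas-phase electronic energy, from the starting minimum.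

The path passes through a saddle point 25.0 kcal/mol above the start.

The start is one located arrangement of the partners, in one conformer, which need not be the lowest.

Counted from the start, the final form is 10.8 kcal/mol higher. The final form faces a return barrier of 14.2 kcal/mol.

Just this step of the cycle was computed.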